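I have this step, `N#C[C:8]1=[C:10](C#N)[C@H:3]2[CH2:4][CH2:5][C@@H:11]1[CH:6]=[C:9]2c1ccccc1F>>N#C[c:8]1[c:10](C#N)[cH:3][c:9](-c2ccccc2F)[cH:6][cH:11]1.[CH2:4]=[CH2:5]`: how far along its path does the saddle point lie, and does it go with the other steps of its kind?

Start with the bonds that have to go. C3-C4 breaks and C11-C5 breaks, and those two are the only bonds lost; no new bond joins atoms that were apart.

As drawn, from left to right, this step is a retro-Diels-Alder loss of an alkene from a bicyclooctadiene to an arene.

Now let us walk through the labels, since the whole step can be read from them. In the reactant, C3 and C11 are the bridgeheads of the bicycle, and each carries one hydrogen. Three bridges run between them. One is made of C4 and C5, two methylene carbons. Another is made of C10 and C8, joined by a double bond. The remaining bridge is made of C9 and C6, also joined by a double bond.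

With C3-C4 and C11-C5 broken, C4 and C5 are free of the bicycle and C4-C5 rises to a double bond: that fragment is ethene, `C=C`. The other six carbons, C3, C10, C8, C11, C6 and C9, stay joined in one six-membered ring, and that ring belongs to the arene `N#C[c:8]1[cH:11][cH:6][c:9](-c2ccccc2F)[cH:3][c:10]1C#N`. Around it, C3-C10, C3-C9, C8-C11 and C11-C6 gain double-bond character. C10-C8 and C6-C9, the double bonds of the reactant, are ring bonds of the arene in the product.

Now the groups on these atoms. C8 and C10 each bear a cyano group, and both groups stay on those carbons in the product. C9 bears a phenyl ring with a fluorine on the ring carbon adjacent to the one bonded to C9. C6 bears a hydrogen.

Look at what flanks each bridgehead. C3 has the cyano-bearing C10 on one side and the aryl-bearing C9 on the other. C11 has the cyano-bearing C8 on one side and C6, with its hydrogen, on the other. The bridge of C4 and C5 carries nothing beyond its hydrogens.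

Energies are electronic, at B3LYP-D3(BJ)/def2-SVP in the gas phase, counted from the minimum at the reactant end of the path; how far a bond has come means the share made of its change in Wiberg bond order between the path's two ends. 30.9 kcal/mol is the barrier, -0.1 kcal/mol the reaction energy. The saddle point has C3-C4 at 2.10 Å (bond order 0.47) and C11-C5 at 2.13 Å (bond order 0.44). 52%: so far, on the mean, the two breaking bonds have come at the saddle point; over 108 steps of the class, computed alike, the median is 51%, and the middle eight tenths run from 49% to 52%: this step lies at the upper edge of that span, within a point of its end. Of these steps the half with a reaction energy of -5.2 kcal/mol or under has its saddle points at a median of 50%, the other half at 52%: in this class the bonds have come less far at the saddle points of the more downhill steps; this step is of the less downhill half. From class to class: of the 116 classes computed alike, the third whose median reaction energies are the most downhill (-107.7 kcal/mol to -31.9 kcal/mol) has its classes' saddle points at a median of 27%, the middle third 40%, the third at the uphill end (-6.0 kcal/mol to +37.8 kcal/mol) 51%; this step's class, at -5.2 kcal/mol, is of the last third; for related steps textbooks know this direction, the more downhill the earlier the saddle point, as the Hammond postulate. Eight of ten or more of the steps of this step's class keep within 2 points of its median; allow for as much on a next step of the class; less far the more downhill that next step is. With the geometries unchanged, a better level, ωB97M-V/def2-TZVP, gives this step a barrier of 36.5 kcal/mol and a reaction energy of +3.1 kcal/mol. In electronic energy the step is therefore uphill, not downhill. At ωB97M-V/def2-TZVP the median reaction energy for this step's class would be about 0 kcal/mol in place of -5.2 kcal/mol.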